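`C[C@@H:7]1[CH:6]=[C:5](Oc2ccccc2)[CH2:9][N:1]=[N:3]1`

Which bonds have to be made and broken at C7, C9, N1 and N3 in `C[C@@H:7]1[CH:6]=[C:5](Oc2ccccc2)[CH2:9][N:1]=[N:3]1>>C/[CH:7]=[CH:6]/[C:5](Oc1ccccc1)=[CH2:9].[N:1]#[N:3]`, and what stands on each side?

As drawn, from left to right, this step is a retro-Diels-Alder loss of dinitrogen from a 3,6-dihydropyridazine to a diene.

C7-N3 and C9-N1 break, and the drawing joins no pair of atoms that stood apart in the reactant. The reactant is a single molecule: a six-membered ring with two adjacent nitrogen atoms, carrying a methyl group and a phenoxy group. The product side has two molecules. N1 and N3 leave the ring as dinitrogen, and N1-N3 rises from a double bond to a triple bond. The carbon atoms C7, C6, C5 and C9 stay linked in that order and make up the open chain of the diene. C7-C6 rises to a double bond. C5-C9 rises to a double bond. C6-C5, the carbon-carbon double bond of the ring, drops to a single bond. The methyl group sits on C7, a stereocentre in the ring; in the diene C7 is an alkene carbon, and the methyl group and C5 stand trans across C7-C6. The phenoxy group sits on C5 through its oxygen atom. C9 is a ring methylene in the reactant and the terminal methylene of the diene.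

Energies, geometries and harmonic frequencies alike come from B3LYP-D3(BJ)/def2-SVP, gas phase; each reaction energy is the difference between the separate, relaxed molecules of the two sides: what the product side has, less what the reactant side has; the class is one in which one molecule becomes two; 298.15 K, every species an ideal gas at 1 atm. The electronic reaction energy of this step, -33.6 kcal/mol, becomes -48.7 kcal/mol in free energy: the correction amounts to -15.1 kcal/mol. The entropy term alone comes to -12.8 kcal/mol: two molecules move and turn freely where one did, and what was vibration is now free motion; the remaining -2.3 kcal/mol of the correction comes from zero-point energy and thermal enthalpy. Class aside, over 8,144 computed steps in which one molecule becomes two, none larger than 24 non-hydrogen atoms, the median of the corrections is -15.1 kcal/mol and four in five fall between -17.1 kcal/mol and -13.3 kcal/mol; for a similar step of a class not counted here: take 15.1 kcal/mol off its electronic reaction energy; margin 2.0 kcal/mol. The margin is too narrow for some kinds of splitting, though, which take off about 18 kcal/mol. In this class by itself 345 steps are counted: a median correction of -14.8 kcal/mol, with four in five from -15.4 kcal/mol to -14.1 kcal/mol; the step told here stands inside that range. To estimate the reaction energy in free energy of a further step of this class, take 14.8 kcal/mol off its electronic reaction energy and allow 0.7 kcal/mol, that range's farthest reach from its median; what the margin covers is the correction's spread, not the error of a reaction energy. For this step the coarser estimate, -48.7 kcal/mol, meets the computed value to the tenth. The class's rule yields -33.6 kcal/mol less 14.8 kcal/mol, that is -48.4 kcal/mol, and leaves 0.3 kcal/mol to the computed -48.7 kcal/mol: inside the class's margin of 0.7 kcal/mol; the nearer estimate is the coarser one.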